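`FC(F)(F)O[C:2](=[CH2:7])[CH2:4][O:6][C:5]#[N:9]`

What does replacing the trifluoromethoxy group on C2 by an ethoxycarbonyl group do to the barrier of the rearrangement `FC(F)(F)O[C:2](=[CH2:7])[CH2:4][O:6][C:5]#[N:9]>>FC(F)(F)O[C:2]([CH2:7][N:9]=[C:5]=[O:6])=[CH2:4]`?

In the trifluoromethoxy member `[CH2:7]=[C:2]([CH2:4][O:6][C:5]#[N:9])OC(F)(F)F` and the ethoxycarbonyl member `[CH2:7]=[C:2]([CH2:4][O:6][C:5]#[N:9])C(=O)OCC`, the varied group sits on C2, an atom that neither gains nor loses a bond to a new partner. It stands next to both carbons that do: C4, which carries O6, and C7, the methylene end of the double bond. In each drawing N9-C7 forms and O6-C4 breaks, while C2-C7 drops to a single bond, C5-N9 drops to a double bond, and C4-C2 and C5-O6 rise to double bonds. The reacting atoms O6, C4, C2, C7, N9 and C5 form a ring of six atoms at the transition state, and C2 is one of them.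

The forecaster pictured a polarized transition state with some cationic character on C4, C2 and C7. It reasoned that the lone pairs on the oxygen of the trifluoromethoxy group would stabilize that fragment, though the trifluoromethyl group should mute them. The ester group was expected to drain electron density from the fragment, and it was thought to hold the reactant alkene in a conjugated arrangement that C2 would have to disturb. The forecaster expected the trifluoromethoxy member to have the lower barrier, and it judged that the node-like central position of C2 would limit the gap.

The level is ωB97M-V/def2-TZVP//B3LYP-D3(BJ)/def2-SVP in the gas phase, the energies are given in electronic energy and a barrier is counted from the minimum at the reactant end of the path, unless something else is named. On the direction of the effect, the blind forecast that the trifluoromethoxy member would have the lower barrier does not hold: the barrier in electronic energy above the minimum at the reactant end of the path at ωB97M-V/def2-TZVP//B3LYP-D3(BJ)/def2-SVP in the gas phase for the ethoxycarbonyl member, 18.7 kcal/mol, is lower than that for the trifluoromethoxy member, 22.4 kcal/mol. As to its size, the blind forecast of 2.0 kcal/mol for the gap by which the trifluoromethoxy member would lie below the other, both barriers taken in electronic energy above the minimum at the reactant end of the path at ωB97M-V/def2-TZVP//B3LYP-D3(BJ)/def2-SVP in the gas phase, came out 5.7 kcal/mol too large. In the calculation, the barrier in electronic energy above the minimum at the reactant end of the path at ωB97M-V/def2-TZVP//B3LYP-D3(BJ)/def2-SVP in the gas phase of the trifluoromethoxy member lies 3.7 kcal/mol above that of the ethoxycarbonyl member.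

The transition states come next, and the bond orders are of Wiberg's kind, in the IAO basis, at B3LYP-D3(BJ)/def2-SVP. The question at each saddle point is how far O6-C4 and N9-C7 have come. At the transition state of the trifluoromethoxy member, O6-C4 is further along than N9-C7. At the transition state of the ethoxycarbonyl member, O6-C4 is further along than N9-C7. Along the path, the transition state is early in both members. The two members are about the same in the mean share of their change in bond order that the two forming and breaking bonds have made, the share of its change in bond order that N9-C7 has made, the share of its change in bond order that O6-C4 has made and the synchronicity, all at the transition state.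

Where the step ends, the reaction energy in electronic energy between the minima at the two ends of the path at ωB97M-V/def2-TZVP//B3LYP-D3(BJ)/def2-SVP in the gas phase for the ethoxycarbonyl member, -27.7 kcal/mol, and that for the trifluoromethoxy member, -27.6 kcal/mol, are about the same.

The calculation also gives the trifluoromethoxy member an 18.2 kcal/mol barrier in electronic energy above the minimum at the reactant end of the path at B3LYP-D3(BJ)/def2-SVP in the gas phase for the trifluoromethoxy member. The ethoxycarbonyl member, for its part, comes to a 15.3 kcal/mol barrier in electronic energy above the minimum at the reactant end of the path at B3LYP-D3(BJ)/def2-SVP in the gas phase for the ethoxycarbonyl member.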